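In `C[C:1](C)=[S+:5][O-:7]` the carbon C1 carries two methyl groups and a double bond to S5, and S5 carries O7, with a formal plus charge on sulfur and a formal minus charge on oxygen. The other partner, `COC[C:4]#[C:6]C`, has a triple bond between C4 and C6. C4 bears the methoxymethyl group and C6 bears a methyl group. C1 and O7 are the two outer atoms of the three-atom unit, C4 and C6 are the two carbons of the triple bond, and these four atoms can pair in two ways.

Path 2 is drawn as `C[C:1](C)=[S+:5][O-:7].COC[C:4]#[C:6]C>>COC[C:4]1=[C:6](C)[O:7][S:5][C:1]1(C)C`. Here C1-C4 forms and O7-C6 forms, and the product is `COC[C:4]1=[C:6](C)[O:7][S:5][C:1]1(C)C`. The carbon with the methoxymethyl group now stands next to C1, which holds the two methyl groups, and the carbon with the methyl group stands on oxygen. Path 1 crosses the pairing: C1-C6 forms and O7-C4 forms, and the product is `COC[C:4]1=[C:6](C)[C:1](C)(C)[S:5][O:7]1`. There the carbon with the methyl group stands next to C1, and the carbon with the methoxymethyl group stands on oxygen.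

The two products share a good deal. Each holds a ring of five atoms, made up of C1, S5, O7, C4 and C6, with S5 between C1 and O7. In each, C1-S5 drops to a single bond and C4-C6 is drawn as a double bond. The fork therefore lies in the attachment of the two carbons of the triple bond and in the position of their substituents on the ring.

Where the discussion turns to the electrons, bond orders are Wiberg bond orders in the IAO basis and charges are IAO charges, at B3LYP-D3(BJ)/def2-SVP. Several questions stand open. How far have the new bonds come at each transition state? How high is each barrier? Does the exchange of partners show up in the charges on the two carbons of the triple bond? And how do the two ring products compare in energy?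

Following path 2 to its saddle point, the reacting atoms form a ring of five atoms, and the optimised structure has lengths of 2.25 Å for C1-C4 and 2.16 Å for O7-C6 at the transition state of path 2. On path 1 the reacting atoms again form a ring of five atoms, and the optimised structure shows lengths of 2.26 Å for C1-C6 and 2.14 Å for O7-C4 at the transition state of path 1. As for the position along the reaction coordinate, the transition state is early in both paths.

The height of the two saddle points comes next. Unless the sentence names something else, read every energy as electronic energy at ωB97M-V/def2-TZVP on geometries from B3LYP-D3(BJ)/def2-SVP in the gas phase and every barrier as measured from the separated molecules. Set side by side, the barrier in electronic energy above the separated molecules at ωB97M-V/def2-TZVP//B3LYP-D3(BJ)/def2-SVP in the gas phase on path 2, 23.4 kcal/mol, and that on path 1, 24.1 kcal/mol, are about the same. Stated as a gap, the barrier in electronic energy above the separated molecules at ωB97M-V/def2-TZVP//B3LYP-D3(BJ)/def2-SVP in the gas phase of path 1 and that of path 2 lie 0.7 kcal/mol apart, which counts as about the same. As to a verdict, path 2 and path 1 lie too close to name a winner.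

What, then, distinguishes the two saddle points? For the atoms of the three-atom unit, the two paths are about the same in the charge on C1 and the charge on O7, all at the transition state. The carbons of the triple bond are the next place to look. On path 2, C4 is the carbon meeting C1 and C6 is the carbon meeting O7, and the calculation has -0.14 e on C4 at the transition state of path 2 and 0.05 e on C6. On path 1 the roles are exchanged, with C6 meeting C1 and C4 meeting O7, and the charges come to -0.10 e on C6 at the transition state of path 1 and 0.01 e on C4.

Beyond the saddle points lie the two rings. Comparing them as products, the reaction energy in electronic energy between the separate, relaxed molecules of the two sides at ωB97M-V/def2-TZVP//B3LYP-D3(BJ)/def2-SVP in the gas phase on path 2, -49.6 kcal/mol, is lower than that on path 1, -46.6 kcal/mol.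

A second reading of the two barriers remains for the reader to hold beside the values above: the barrier in electronic energy above the separated molecules at B3LYP-D3(BJ)/def2-SVP in the gas phase on path 2, 13.9 kcal/mol, and that on path 1, 14.2 kcal/mol, are about the same.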